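`C[Si](C)(C)[N:4]=[N+:3]=[N-:6].C[C:7]#[C:8]Br`

The ring of atoms in which the bonds change has five members at the saddle point, N4, N3, N6, C7 and C8, in the reaction `C[Si](C)(C)[N:4]=[N+:3]=[N-:6].C[C:7]#[C:8]Br>>C[Si](C)(C)[n:4]1[n:3][n:6][c:7](C)[c:8]1Br`. As drawn, from left to right, this step is a 1,3-dipolar cycloaddition of an azide to an alkyne.

What does the azide bring to this ring? `C[Si](C)(C)[N:4]=[N+:3]=[N-:6]` is trimethylsilyl azide, a chain of three nitrogen atoms with a trimethylsilyl group on one end. That end is N4, the middle atom is N3, and the other end is N6. As drawn, N4-N3 and N3-N6 are both double bonds, N3 carries a formal positive charge and N6 a formal negative charge.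

What does the alkyne bring? `C[C:7]#[C:8]Br` has a triple bond between C7 and C8. C7 bears a methyl group and C8 bears a bromine atom, and neither carbon bears a hydrogen.

Which new bonds join the two molecules? Two bonds form. N4-C8 forms between the nitrogen that bears the silyl group and the carbon that bears the bromine. N6-C7 forms between the nitrogen end with no substituent and the carbon that bears the methyl group. N3 takes part in neither new bond.

What becomes of the bonds already there? No bond breaks in this step, and every atom of the two reactants stands in the product. The triple bond C7-C8 is drawn as a ring bond in the product, as are the two double bonds N4-N3 and N3-N6. Each of the three remains a bond between the same two atoms.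

What stands at the reacting atoms in the product? In `C[Si](C)(C)[n:4]1[n:3][n:6][c:7](C)[c:8]1Br`, N4 keeps the trimethylsilyl group and is bonded to N3 and C8. C8 keeps the bromine atom and is bonded to N4 and C7. C7 keeps the methyl group and is bonded to C8 and N6. N3 and N6 carry no substituent and are bonded to each other. The silyl group and the bromine atom thus stand on neighbouring ring atoms, as do the bromine atom and the methyl group. The formal charges of the azide are gone from the drawn product.

At B3LYP-D3(BJ)/def2-SVP in the gas phase: electronic energies, counted from the complex of the two partners; a bond's progress is the share made of its change in Wiberg bond order between the path's two ends. The step has a barrier of 23.8 kcal/mol and a reaction energy of -62.6 kcal/mol. At the saddle point N4-C8 measures 2.16 Å (bond order 0.29) and N6-C7 measures 2.20 Å (bond order 0.29). There the two forming bonds have come 23% of their way on the mean; in its class, 145 steps computed alike, the median is 22% and eight of ten lie between 21% and 24%: this step lies at the upper edge of that span. Cut in two at their median reaction energy, -66.6 kcal/mol, these steps part so: the more downhill half has its saddle points at a median of 21%, the other half at 22%: in this class the two halves do not part clearly; this step is of the less downhill half. Three classes, computed alike and ordered by their median reaction energies, each with that median and, behind it, the median of how far the bonds have come at its saddle points: this step's own class, 145 steps: -66.6 kcal/mol, 22%; 68 steps of the kind a [2+2] cycloaddition of two ketenes to a cyclobutane-1,3-dione: -27.8 kcal/mol, 39%; 46 steps of the kind a 1,3-shift of a silyl group from nitrogen to oxygen: +9.2 kcal/mol, 51%.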